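I begin with the ring of reacting atoms, and for that I need the drawing: `O=C[C:7]([CH:6]=[CH2:4])=[CH2:3].CC(=O)OC[CH:8]=[O:2]>>CC(=O)OC[C@H:8]1[CH2:3][C:7](C=O)=[CH:6][CH2:4][O:2]1`. At the saddle point six atoms form that ring: C3, C7, C6 and C4 from the left-hand molecule, C8 and O2 from the other one. The step drawn here, read from left to right, is a hetero-Diels-Alder reaction of a diene with a heterodienophile. The transition state is exo, with acetoxymethyl as the reference group.

I read off the bonds now. Two bonds form: C3-C8 and C4-O2. C3-C7 drops to a single bond. C6-C4 drops to a single bond too. C7-C6 rises to a double bond. C8-O2 drops to a single bond. The formyl group stays on C7, and the acetoxymethyl group stays on C8.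

Now the open part. How high is the barrier? How far does that number differ from level to level? And what about the reaction energy?

I fix the structures next. The saddle point and the minima on both sides were optimised at B3LYP-D3(BJ)/def2-SVP, and every other level here is a single point on those geometries. Here the level is B3LYP-D3(BJ)/def2-SVP in the gas phase, energies are told in electronic energy and a barrier is measured from the separated molecules, save where something else is named.

I take the shifts one level at a time, beginning with the basis set of the geometry. From B3LYP-D3(BJ)/def2-SVP to ωB97X-D/def2-SVP//B3LYP-D3(BJ)/def2-SVP the barrier, counted from the separated molecules, rises by 3.9 kcal/mol; both barriers are in electronic energy in the gas phase. I keep that name and change the basis set: from B3LYP-D3(BJ)/def2-SVP to ωB97X-D/6-311+G(d,p)//B3LYP-D3(BJ)/def2-SVP the barrier, counted from the separated molecules, rises by 5.4 kcal/mol; both barriers are in electronic energy in the gas phase. One further basis set under the same name: from B3LYP-D3(BJ)/def2-SVP to ωB97X-D/def2-TZVP//B3LYP-D3(BJ)/def2-SVP the barrier, counted from the separated molecules, rises by 6.6 kcal/mol; both barriers are in electronic energy in the gas phase. Now a new name: from B3LYP-D3(BJ)/def2-SVP to M06-2X/6-311+G(d,p)//B3LYP-D3(BJ)/def2-SVP the barrier, counted from the separated molecules, rises by 4.8 kcal/mol; both barriers are in electronic energy in the gas phase. One more name: from B3LYP-D3(BJ)/def2-SVP to PBE0-D3(BJ)/def2-TZVP//B3LYP-D3(BJ)/def2-SVP the barrier, counted from the separated molecules, moves by 0.7 kcal/mol: the two values count as about the same; both barriers are in electronic energy in the gas phase.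

Now the barriers themselves, in the same order. The calculation starts from an 18.3 kcal/mol barrier above the separated molecules, in electronic energy at B3LYP-D3(BJ)/def2-SVP in the gas phase. Next comes a 22.2 kcal/mol barrier above the separated molecules, in electronic energy at ωB97X-D/def2-SVP//B3LYP-D3(BJ)/def2-SVP in the gas phase. I write down a 23.7 kcal/mol barrier above the separated molecules, in electronic energy at ωB97X-D/6-311+G(d,p)//B3LYP-D3(BJ)/def2-SVP in the gas phase. Then there is a 24.9 kcal/mol barrier above the separated molecules, in electronic energy at ωB97X-D/def2-TZVP//B3LYP-D3(BJ)/def2-SVP in the gas phase. The next entry is a 23.1 kcal/mol barrier above the separated molecules, in electronic energy at M06-2X/6-311+G(d,p)//B3LYP-D3(BJ)/def2-SVP in the gas phase. I close this row with a 19.0 kcal/mol barrier above the separated molecules, in electronic energy at PBE0-D3(BJ)/def2-TZVP//B3LYP-D3(BJ)/def2-SVP in the gas phase.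

Now the reaction energies, level by level in that order. I start with a reaction energy that comes to -33.9 kcal/mol between the separate, relaxed molecules of the two sides, in electronic energy at B3LYP-D3(BJ)/def2-SVP in the gas phase. Next I note a reaction energy that comes to -39.1 kcal/mol between the separate, relaxed molecules of the two sides, in electronic energy at ωB97X-D/def2-SVP//B3LYP-D3(BJ)/def2-SVP in the gas phase. Then comes a reaction energy that comes to -33.4 kcal/mol between the separate, relaxed molecules of the two sides, in electronic energy at ωB97X-D/6-311+G(d,p)//B3LYP-D3(BJ)/def2-SVP in the gas phase. After it stands a reaction energy that comes to -32.5 kcal/mol between the separate, relaxed molecules of the two sides, in electronic energy at ωB97X-D/def2-TZVP//B3LYP-D3(BJ)/def2-SVP in the gas phase. I add a reaction energy that comes to -34.1 kcal/mol between the separate, relaxed molecules of the two sides, in electronic energy at M06-2X/6-311+G(d,p)//B3LYP-D3(BJ)/def2-SVP in the gas phase. The row ends with a reaction energy that comes to -36.8 kcal/mol between the separate, relaxed molecules of the two sides, in electronic energy at PBE0-D3(BJ)/def2-TZVP//B3LYP-D3(BJ)/def2-SVP in the gas phase.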